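`FC(F)(F)[C:5]#[N+:4][O-:9].C[C:3](C)=[CH:8]Cl`

Student: How high is the barrier when these two molecules close a ring, and what does the transition state look like?

Tutor: Let me start with what a forecaster thought who had only the drawn structures. The forecaster reasoned that the three-atom unit of one molecule would add across the double bond of the other in a single event. It reasoned that nothing has to break, so the step should release a great deal of energy. From that driving force the forecaster inferred that the saddle point should come early, with both new bonds still long.

Next came the two ends of the alkene. The forecaster thought that the two methyl groups on C3 would hold back the bond to oxygen. The carbon-carbon contact was therefore expected to be the shorter of the two, and the carbon-oxygen contact the longer.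

Then the barrier. The forecaster argued that the trifluoromethyl group should make one molecule ready to take up electrons, and that the methyl groups should make the alkene ready to give them. It thought that the chlorine would pull somewhat the other way. The forecaster concluded that the electronic match should be decent, but that attack on an alkene with three substituents would keep the barrier from being very low.

Now to the structures themselves and to what the calculation has on them. To fix the names, partner A is `[O-:9][N+:4]#[C:5]C(F)(F)F`, which bears N4, C5 and O9, and partner B is `C[C:3](C)=[CH:8]Cl`, which bears C3 and C8. The whole change reads `FC(F)(F)[C:5]#[N+:4][O-:9].C[C:3](C)=[CH:8]Cl>>C[C:3]1(C)[O:9][N:4]=[C:5](C(F)(F)F)[C@H:8]1Cl`. C5-C8 forms and O9-C3 forms, and the product `CC1(C)ON=C(C(F)(F)F)[C@H]1Cl` holds a ring of five atoms as drawn. The reacting atoms at the saddle point likewise make a ring of five atoms, and the path runs in one stage.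

Take the carbon-carbon contact. The optimised saddle point has a C5-C8 distance of 2.19 Å at the transition state. The forecast of 2.20 Å for C5-C8 came out 0.01 Å too long, which counts as a hit. For scale, the finished ring shows a C5-C8 distance of 1.50 Å at the product end of the path.

The oxygen end is next. Here the structure has an O9-C3 distance of 2.48 Å at the transition state. On this second contact, the forecast of 2.50 Å for O9-C3 came out 0.02 Å too long, which counts as a hit. In the finished ring there is an O9-C3 distance of 1.47 Å at the product end of the path.

Lengths are one way to ask how far a bond has come, and bond orders are another. A word on terms: by bond order is meant the Wiberg bond order in the IAO basis, by charge the IAO charge, at B3LYP-D3(BJ)/def2-SVP. In these terms C5-C8 has covered 29% of the way to its product bond order at the transition state, and O9-C3 has covered 19% of the way to its product bond order. Over the pair, the two forming bonds have made 24% of their change in bond order on average. The bonds already present have a bond order of 2.08 for C5-N4, a bond order of 1.57 for C8-C3 and a bond order of 1.45 for O9-N4. As to where the saddle point lies on the path, the blind forecast that the transition state would be early holds: the saddle point is early.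

Electrons move between the molecules as well: partner A has taken up 0.11 e of charge at the transition state. Among the frontier orbitals, the gap from the HOMO of partner B to the LUMO of partner A at B3LYP-D3(BJ)/def2-SVP, 5.6 eV, is smaller than the gap from the HOMO of partner A to the LUMO of partner B at B3LYP-D3(BJ)/def2-SVP, 8.5 eV.

Only now do we need energies, and they need a convention: unless something else is named, an energy here is an electronic energy at ωB97M-V/def2-TZVP on geometries from B3LYP-D3(BJ)/def2-SVP in the gas phase, and a barrier is counted from the complex of the two partners. The ends of the path are separated by a -50.8 kcal/mol reaction energy in electronic energy between the minima at the two ends of the path at ωB97M-V/def2-TZVP//B3LYP-D3(BJ)/def2-SVP in the gas phase. The climb can also be split into parts, counted from the separated molecules: the 18.1 kcal/mol of electronic energy to distort partner A, the 5.6 kcal/mol of electronic energy to distort partner B and the electronic interaction energy of -15.7 kcal/mol between them add up to the barrier of 8.0 kcal/mol in electronic energy above the separated molecules at B3LYP-D3(BJ)/def2-SVP in the gas phase.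

That leaves your question about the height of the climb from the complex. The computed path shows a barrier in electronic energy above the complex of the two partners at ωB97M-V/def2-TZVP//B3LYP-D3(BJ)/def2-SVP in the gas phase that comes to 18.3 kcal/mol. The blind forecast of 13.0 kcal/mol for the barrier in electronic energy above the complex of the two partners at ωB97M-V/def2-TZVP//B3LYP-D3(BJ)/def2-SVP in the gas phase came out 5.3 kcal/mol too low.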